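I start with the bonds. Three drawn bonds have to change in `N#CC[C:6](CC#N)=[O+:9][O-:2].Fc1ccccc1C[OH:7]>>N#CC[C:6](CC#N)([O:9][OH:2])[O:7]Cc1ccccc1F`: C6-O7 forms, O2-H7 forms, O7-H7 breaks.

The step drawn here, read from left to right, is an addition of the O-H bond of a single water or alcohol molecule across a carbonyl oxide, computed in the gas phase.

I read the left side now. In `N#CC[C:6](CC#N)=[O+:9][O-:2]`, C6 carries two cyanomethyl arms and a double bond to O9. O9 holds the formal positive charge. O2 is attached to O9 and holds the formal negative charge. In `[OH:7]Cc1ccccc1F`, O7 carries H7 and a methylene group. That methylene group stands on a benzene ring, and fluorine is attached to the ring carbon next door.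

Now the right side. In `N#CC[C:6](CC#N)([O:9][OH:2])[O:7]Cc1ccccc1F`, C6 has four single bonds: two to the cyanomethyl arms, one to O7, one to O9. O9 is still joined to O2, and O2 now holds the former H7. So C6 gains O7, O2 gains H7, and O7 swaps H7 for C6. C6-O9 drops to a single bond. The right side carries no formal charge at all. The ring, the fluorine and both cyano groups stand unchanged on both sides.

That settles the drawing. I have three things left to work out: where the transition state lies, how high it stands, and how the bonds move relative to each other. I fix the terms now. Unless something else is named, barriers are counted from the complex of the two partners and given in electronic energy, in the gas phase, at B3LYP-D3(BJ)/def2-SVP. For the bonds, bond orders are Wiberg bond orders in the IAO basis.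

I watch three bonds: C6-O7, O2-H7 and O7-H7. At 1% of the stretch of the path in which the bonds change, the electronic energy at B3LYP-D3(BJ)/def2-SVP in the gas phase is 6.0 kcal/mol above the complex of the two partners, with C6-O7 at 2.36 Å (bond order 0.11), O2-H7 at 1.76 Å (0.12), O7-H7 at 1.00 Å (0.75).

Where does the transition state lie? The transition state comes at 32% of the stretch of the path in which the bonds change.

How high does it stand? The calculation finds an 8.0 kcal/mol barrier at B3LYP-D3(BJ)/def2-SVP in the gas phase, in electronic energy, above the complex of the two partners. A second level gives a 7.1 kcal/mol barrier at ωB97M-V/def2-TZVP//B3LYP-D3(BJ)/def2-SVP in the gas phase, in electronic energy, above the complex of the two partners.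

How far have the three changing bonds come at that point? At the transition state the three forming and breaking bonds stand, on average, at 24% of their change in bond order; under 40% counts as early and over 60% as late, so it is early; the per cent of the stretch measures something else, the place on the way.

Which of O2-H7 and O7-H7 has come further there? O2-H7 and O7-H7 are about equally far along at the transition state.

Do these two change together or one after the other along the path? Along the path O2-H7 and O7-H7 change together.

And where does each of the three bonds reach the midpoint of its change? C6-O7 has made half of its change by 44% of the stretch of the path in which the bonds change; O2-H7 has made half of its change by 43% of that stretch; O7-H7 has made half of its change by 44% of that stretch.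

The path runs in one stage.

I return to C6-O7, O2-H7 and O7-H7. At 99% of the stretch of the path in which the bonds change, the electronic energy at B3LYP-D3(BJ)/def2-SVP in the gas phase is 28.6 kcal/mol below the complex of the two partners, with C6-O7 at 1.42 Å (bond order 0.95), O2-H7 at 0.98 Å (0.81), O7-H7 at 1.88 Å (0.06).

At 99% of that stretch the path is not yet at its end: the energy there lies 4.2 kcal/mol above the minimum at the product end of the path. For the step as drawn, the calculation gives a reaction energy of -32.8 kcal/mol at B3LYP-D3(BJ)/def2-SVP in the gas phase, in electronic energy, between the minima at the two ends of the path.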